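`CC(C)/[CH:3]=[S+:2]/[O-:7].C1CC1[CH:5]=[CH2:8]`

If the cyclopropyl group on C5 gives way to an allyl group, what happens to the barrier of this ring closure? The cyclopropyl member runs as `CC(C)/[CH:3]=[S+:2]/[O-:7].C1CC1[CH:5]=[CH2:8]>>CC(C)[C@H:3]1[S:2][O:7][C@H:5](C2CC2)[CH2:8]1`. In the allyl member the same sulfur compound meets `C=CC[CH:5]=[CH2:8]`, and every other part of the drawing stays as it was. Two bonds form, C3-C8 and O7-C5, and C3, S2, O7, C5 and C8 end up in a five-membered ring. C3-S2 and C8-C5 each drop to a single bond. The group that varies stands directly on C5, an atom that gains a bond, while C8 carries hydrogens alone. As drawn, the three-membered ring of the one member and the spare double bond of the other both come through into the product untouched.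

Does swapping one group for the other move the barrier, and by how much? What does it do at the transition state, and where does the step end? Unless the sentence names something else, read every energy as electronic energy at ωB97M-V/def2-TZVP on geometries from B3LYP-D3(BJ)/def2-SVP in the gas phase and every barrier as measured from the separated molecules. In the calculation, from the cyclopropyl member to the allyl member the barrier in electronic energy above the separated molecules at ωB97M-V/def2-TZVP//B3LYP-D3(BJ)/def2-SVP in the gas phase goes down by 1.1 kcal/mol, from 18.8 kcal/mol to 17.7 kcal/mol.

Now to the transition states. Charges are IAO charges and bond orders are Wiberg bond orders in the IAO basis, at B3LYP-D3(BJ)/def2-SVP. The group stands on C5. The bond to ask about is therefore O7-C5, and then the other new bond, C3-C8. How far have the two come in each member? The two members are about the same in the mean share of their change in bond order that the two forming bonds have made, the charge on C3, the charge on C8 and the charge on C5, all at the transition state. As for the place on the path, the transition state is early in both members. How evenly do the two new bonds grow? On that count, the synchronicity at the transition state of the allyl member, 0.86, is larger than that at the transition state of the cyclopropyl member, 0.75.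

What about O7, the atom that reaches for C5? The cyclopropyl member shows -0.76 e on O7 at the transition state of the cyclopropyl member, and the allyl member shows -0.74 e on O7 at the transition state of the allyl member.

Where does each reaction finish once the ring is closed? For the two products, the reaction energy in electronic energy between the separate, relaxed molecules of the two sides at ωB97M-V/def2-TZVP//B3LYP-D3(BJ)/def2-SVP in the gas phase for the cyclopropyl member, -36.9 kcal/mol, is higher than that for the allyl member, -38.0 kcal/mol. Beside the first pair of barriers stands a second pair: the barrier in electronic energy above the separated molecules at B3LYP-D3(BJ)/def2-SVP in the gas phase for the cyclopropyl member, 7.7 kcal/mol, is higher than that for the allyl member, 6.2 kcal/mol.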